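In `O=[C:8]=[CH:3]/[CH:5]=[CH:9]\[CH:4]=[CH:7]\C1CCC1>>O=[C:8]1[CH:3]=[CH:5][CH:9]=[CH:4][C@H:7]1C1CCC1`, the atoms that will be joined, C8 and C7, stand at opposite ends of an open chain. C8 carries the oxygen by a double bond and is doubly bonded to C3 as well. C7 carries a cyclobutyl group and one hydrogen, and its double bond goes to C4. Between C3 and C4 stands the C5-C9 double bond, and each of these four atoms bears one hydrogen.

As drawn, from left to right, this step is a six-electron ring closure of a dienylketene to a cyclohexa-2,4-dienone.

As drawn, C8-C7 is the one new bond. The product holds a ring of six carbon atoms, with the oxygen outside it on a carbonyl group and the cyclobutyl group, its own four-membered ring drawn alike on both sides, attached to that ring. To reach that drawing, C8-C3 drops to a single bond, C3-C5 rises to a double bond, C5-C9 drops to a single bond, C9-C4 rises to a double bond, and C4-C7 drops to a single bond. C7 ends up with single bonds to C4 and C8 beside the cyclobutyl group and its hydrogen. What the drawing leaves open is the energy of this change and the place along the path at which the new bond forms.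

The bond orders are of Wiberg's kind, in the IAO basis. Unless something else is named, barriers are counted from the minimum at the reactant end of the path and given in electronic energy, in the gas phase, at B3LYP-D3(BJ)/def2-SVP.

The bond to look at is C8-C7. In the computed path, 25% into the stretch of the path in which the bonds change, the electronic energy at B3LYP-D3(BJ)/def2-SVP in the gas phase stands at 5.0 kcal/mol above the minimum at the reactant end of the path; C8-C7 is 2.35 Å long (bond order 0.16). Where does the transition state lie? 40% of the stretch of the path in which the bonds change lies before the transition state. How high does it stand? The calculation finds a 6.0 kcal/mol barrier in electronic energy above the minimum at the reactant end of the path at B3LYP-D3(BJ)/def2-SVP in the gas phase. Beside it stands a 9.9 kcal/mol barrier in electronic energy above the minimum at the reactant end of the path at ωB97M-V/def2-TZVP//B3LYP-D3(BJ)/def2-SVP in the gas phase. How far has the bond change come at the transition state? Judged by how far the bond change has come at the transition state, 28% (under 40% early, over 60% late), the transition state is early; the per cent of the stretch says where it lies on the way, which is another measure. Where on the path does the change in C8-C7 reach its midpoint? C8-C7 has made half of its change by 55% of the stretch of the path in which the bonds change. The path runs in one stage.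

C8-C7 is again the bond to look at. Along the same path, 75% into the stretch of the path in which the bonds change, the electronic energy at B3LYP-D3(BJ)/def2-SVP in the gas phase stands at 5.8 kcal/mol below the minimum at the reactant end of the path; C8-C7 is 1.85 Å long (bond order 0.74). From the point at 75% of that stretch the energy has 21.4 kcal/mol yet to fall to the minimum at the product end of the path. For the step, the calculation gives a -27.2 kcal/mol reaction energy in electronic energy between the minima at the two ends of the path at B3LYP-D3(BJ)/def2-SVP in the gas phase.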